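Groups around the reacting atoms, straight off the drawing: `C[C@@H:3]1[CH:9]=[C:8](c2ccccn2)[CH2:4][C:2]1=[O:5]>>C/[CH:3]=[CH:9]\[C:8](c1ccccn1)=[CH2:4].[C-:2]#[O+:5]`.

The step drawn here, read from left to right, is a cheletropic loss of carbon monoxide from a cyclic ketone to a diene.

The ketone is a five-membered carbocycle, with the ring atoms in the order C2, C3, C9, C8, C4. C2 is the carbonyl carbon and O5 its oxygen. The two ring neighbours of C2 differ: C3 carries a methyl group and one hydrogen and is the one stereocentre of the molecule, while C4 is a methylene carbon with two hydrogens and no other substituent. The ring's carbon-carbon double bond is C9-C8, and C3 and C4 stand between it and the carbonyl group. C9 bears one hydrogen. C8 bears a pyridine ring, attached through the ring carbon next to the ring nitrogen. That nitrogen stands two bonds from C8, and no bond to it changes. The pyridine ring and the methyl group are drawn alike on both sides of the arrow, and no hydrogen changes its carbon.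

Two bonds break, C3-C2 and C4-C2, and these are the two bonds that tie C2 to the ring. C2 and O5 make up the second product, carbon monoxide: C2-O5 rises to a triple bond as drawn, with a formal negative charge on C2 and a formal positive charge on O5. The open chain of C3, C9, C8 and C4 is the diene. C3-C9 rises to a double bond, C8-C4 rises to a double bond, and C9-C8 drops to a single bond. C3 is now an alkene carbon with its methyl group and one hydrogen, and its stereocentre is gone. C4 is a terminal methylene end, and C8 carries the pyridine ring between C9 and C4. The new C3-C9 double bond is drawn cis, with the methyl group and C8 on the same side.

B3LYP-D3(BJ)/def2-SVP for energies, geometries and harmonic frequencies alike, an ideal gas at 298.15 K and 1 atm; in this class one molecule passes through the saddle point, and barriers count from the reactant at its lowest located minimum.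

The Gibbs free energy of activation is the electronic barrier plus the changes in zero-point energy and thermal enthalpy, plus the entropy term, which is minus the temperature times the change in entropy.

This reaction's barrier: 57.2 kcal/mol in electronic energy, 54.1 kcal/mol in free energy; the correction is -3.1 kcal/mol.

One molecule keeps its translation and nearly all its rotation: the entropy term alone comes to -0.9 kcal/mol.

In the 383 reactions counted for this class the median correction is -3.0 kcal/mol, four in five from -3.6 kcal/mol to -2.4 kcal/mol; here it lies inside that range.

For a further reaction of the class: its electronic barrier less 3.0 kcal/mol, margin 0.6 kcal/mol: enough in at least four of five counted reactions.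

Here: 57.2 kcal/mol less 3.0 kcal/mol leaves 54.2 kcal/mol, against 54.1 kcal/mol computed: 0.1 kcal/mol apart, inside the margin.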